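Start with what hangs on the reacting atoms in `C[CH:5]=[N+:2]=[N-:7].C/[N:3]=[CH:9]/CC(F)(F)F>>C[C@H:5]1[N:2]=[N:7][N:3](C)[C@H:9]1CC(F)(F)F`. C5 carries a methyl group and one hydrogen, C9 carries one hydrogen and a methylene bearing a trifluoromethyl group, and N3 carries a methyl group. The step drawn here, read from left to right, is a 1,3-dipolar cycloaddition of a diazo compound to an imine. On the left stand two molecules. One is diazoethane, with C5 as the carbon end of the diazo unit, a formal plus charge on the middle nitrogen N2 and a formal minus charge on the end nitrogen N7. The other is an imine, with a double bond between C9 and N3. On the right stands one molecule, a triazoline: a ring of five atoms with no formal charges, running C5, N2, N7, N3, C9 and back to C5, and with a double bond drawn between N2 and N7. Two bonds form: C5-C9 joins the two carbons, and N7-N3 joins the end nitrogen of the diazo unit to the imine nitrogen. C5-N2 drops to a single bond, and C9-N3 drops to a single bond. N3 is now bonded to three atoms: N7, C9 and its methyl carbon. C5 and C9 are both stereocentres in the product, each drawn with a defined configuration. One set of geometries, optimised at B3LYP-D3(BJ)/def2-SVP, serves both levels; each reaction energy is taken between the separate, relaxed molecules of the two sides; the energies are electronic, in the gas phase. For this step the calculation gives a reaction energy of -28.3 kcal/mol at B3LYP-D3(BJ)/def2-SVP and of -30.8 kcal/mol at ωB97M-V/def2-TZVP, a shift of -2.5 kcal/mol. In this class, with 68 steps counted, the median shift is -2.1 kcal/mol, with eight of ten between -3.3 kcal/mol and -1.1 kcal/mol; this step is among those counted and lies inside that span. For a further step in this class, take 2.1 kcal/mol off its reaction energy at B3LYP-D3(BJ)/def2-SVP to estimate the one at ωB97M-V/def2-TZVP; 1.2 kcal/mol is the margin, that span's farthest reach from its median; the margin tells how well the one level can stand in for the other in this class, not how accurate either is. For this step the rule yields -28.3 kcal/mol less 2.1 kcal/mol, that is -30.4 kcal/mol, against -30.8 kcal/mol at ωB97M-V/def2-TZVP, a gap of 0.4 kcal/mol, inside the margin.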